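`O=[C:2]=[N:9]O.O=[c:6]1[nH][c:8]1=O`

Look at the ring of atoms in which the bonds change: at the saddle point the reacting atoms C2, N9, C8 and C6 form a ring of four. Where do these atoms come from? C2 and N9 are the carbon and the nitrogen of the cumulated chain in `O=[C:2]=[N:9]O`, and N9 carries a hydroxyl group. C6 and C8 are the two carbonyl carbons of `O=[c:6]1[nH][c:8]1=O`, a ring of three atoms closed by a nitrogen that bears a hydrogen.

Now read the product, `O=[C:2]1[N:9](O)[C:8](=O)N[C:6]1=O`, atom by atom. C6-C2 forms. N9-C8 forms. C6-C8 breaks. What does that do to the small ring? C2 and N9 slip in between C6 and C8, so the ring of three atoms opens and a ring of five atoms stands in its place, with three carbonyl groups and the hydroxyl group still on N9. N9-C2, drawn double in the chain, drops to a single bond.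

You now have the step, and you need its height. Before any number, fix the convention: energies are given in electronic energy at B3LYP-D3(BJ)/def2-SVP in the gas phase, unless something else is named, and a barrier is counted from the separated molecules. The saddle point and the minima on both sides were optimised at that level, and every other level is a single point on those structures. Two questions are open for you. What does going to each of the other levels do to the barrier? And how high does the barrier stand at each of them?

Take the shifts one level after another, beginning with the same name without its correction term: going from B3LYP-D3(BJ)/def2-SVP to B3LYP/def2-SVP//B3LYP-D3(BJ)/def2-SVP, in electronic energy in the gas phase, raises the barrier, counted from the separated molecules, by 4.3 kcal/mol. Next in line, going from B3LYP-D3(BJ)/def2-SVP to M06-2X/def2-TZVP//B3LYP-D3(BJ)/def2-SVP, in electronic energy in the gas phase, raises the barrier, counted from the separated molecules, by 3.9 kcal/mol. For the third, going from B3LYP-D3(BJ)/def2-SVP to ωB97M-V/def2-TZVP//B3LYP-D3(BJ)/def2-SVP, in electronic energy in the gas phase, raises the barrier, counted from the separated molecules, by 2.4 kcal/mol.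

How high, then, is the barrier itself? Start at the geometry's own level, where the calculation finds a barrier of 28.2 kcal/mol in electronic energy above the separated molecules at B3LYP-D3(BJ)/def2-SVP in the gas phase. The single points come in the same order as the shifts. The step has a barrier of 32.5 kcal/mol in electronic energy above the separated molecules at B3LYP/def2-SVP//B3LYP-D3(BJ)/def2-SVP in the gas phase. After it you meet a barrier of 32.1 kcal/mol in electronic energy above the separated molecules at M06-2X/def2-TZVP//B3LYP-D3(BJ)/def2-SVP in the gas phase. The remaining single point yields a barrier of 30.6 kcal/mol in electronic energy above the separated molecules at ωB97M-V/def2-TZVP//B3LYP-D3(BJ)/def2-SVP in the gas phase.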